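Read off the drawn structures, the methyl member `C[C:7](C[NH:3][C:2](=O)O)=[O:5]` and the amino member `N[C:7](C[NH:3][C:2](=O)O)=[O:5]` carry the same chain. C7 is a carbonyl carbon, double-bonded to O5, and a methylene group links it to N3. N3 in turn bears the carboxyl carbon C2. The one position that varies is the group on C7, an atom that itself takes part in the bond changes.

What has to happen? In `C[C:7](C[NH:3][C:2](=O)O)=[O:5]>>C[C:7]1([O:5][C:2](=O)O)C[NH:3]1` the bond N3-C7 forms and gives a ring of three atoms. C2-O5 forms as well, and N3-C2 breaks. The four reacting atoms make up a ring of four at the transition state.

What would the change of group do? The forecaster reasoned that the core of the event would be an attack of the nitrogen on the carbonyl carbon. It reasoned that a methyl group would do little to shield that carbon. An amino group, the forecaster argued, should push its lone pair into the carbonyl and should stabilise the starting material by conjugation that would be given up on the way. The forecaster therefore expected the methyl member to have the lower barrier, by a clear margin.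

For the energies, what follows is electronic energy at ωB97M-V/def2-TZVP on geometries from B3LYP-D3(BJ)/def2-SVP in the gas phase wherever nothing else is named, with each barrier counted from the minimum at the reactant end of the path. On the order of the two members, the blind forecast that the methyl member would have the lower barrier holds: the barrier in electronic energy above the minimum at the reactant end of the path at ωB97M-V/def2-TZVP//B3LYP-D3(BJ)/def2-SVP in the gas phase for the amino member, 81.0 kcal/mol, is higher than that for the methyl member, 67.6 kcal/mol. The spacing comes next: the barrier in electronic energy above the minimum at the reactant end of the path at ωB97M-V/def2-TZVP//B3LYP-D3(BJ)/def2-SVP in the gas phase of the amino member lies 13.4 kcal/mol above that of the methyl member. The blind forecast of 5.0 kcal/mol for the gap by which the methyl member would lie below the other, both barriers taken in electronic energy above the minimum at the reactant end of the path at ωB97M-V/def2-TZVP//B3LYP-D3(BJ)/def2-SVP in the gas phase, came out 8.4 kcal/mol too small.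

Where does each step end? In the calculation, the reaction energy in electronic energy between the minima at the two ends of the path at ωB97M-V/def2-TZVP//B3LYP-D3(BJ)/def2-SVP in the gas phase for the methyl member, 32.7 kcal/mol, is lower than that for the amino member, 50.4 kcal/mol.

How far has each bond come at the saddle point? As a convention, bond orders are Wiberg bond orders in the IAO basis and charges are IAO charges, at B3LYP-D3(BJ)/def2-SVP. The varied group stands on C7. The bond to ask about at that atom is N3-C7, and here the share of its change in bond order that N3-C7 has made at the transition state of the amino member, 42%, is smaller than that at the transition state of the methyl member, 75%. For the new bond to oxygen, the share of its change in bond order that C2-O5 has made at the transition state of the amino member, 73%, is larger than that at the transition state of the methyl member, 45%.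

Which bond is further along within each member? In the optimised structures, at the transition state of the methyl member, C2-O5 is less advanced than N3-C7, and N3-C7 is further along than N3-C2 at the transition state of the methyl member. With the other group in place, at the transition state of the amino member, N3-C7 is less advanced than C2-O5, and at the transition state of the amino member, C2-O5 and N3-C2 are about equally far along. As to position on the path, the transition state of the methyl member is central, while the transition state of the amino member is late.

What charge sits on the two heteroatoms? At the nitrogen, the charge on N3 at the transition state of the methyl member, -0.24 e, is more positive than that at the transition state of the amino member, -0.56 e. At the oxygen, the charge on O5 at the transition state of the methyl member, -0.53 e, is more negative than that at the transition state of the amino member, -0.37 e.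

There remains the bond that breaks, where the share of its change in bond order that N3-C2 has made at the transition state of the amino member, 73%, is larger than that at the transition state of the methyl member, 41%. Does the share that N3-C2 has made go along with the barrier here?

In this pair the lower barrier in electronic energy above the minimum at the reactant end of the path at ωB97M-V/def2-TZVP//B3LYP-D3(BJ)/def2-SVP in the gas phase goes with the smaller share of its change in bond order that N3-C2 has made at the transition state.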